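Bonds to be made and broken in `C#[C:1][CH2:4][OH:6].C=C(C)[C:9](O)=[O:8]>>[O:6]=[CH2:4].C#[C:1][C:9](O)(C(=C)C)[OH:8]`: C1-C9 and O8-H6 form, C4-C1 and O6-H6 break. A carbon-carbon bond forms, a hydrogen-oxygen bond forms, a carbon-carbon bond breaks, a hydrogen-oxygen bond breaks, a carbon-oxygen single bond becomes a double bond and a carbon-oxygen double bond becomes a single bond: this pattern the step shares with the other members of its class, steps that start from two molecules, all from a public data set, all recomputed at one level. The class takes in which changing bonds share an atom and leaves out all else in a structure; in size the members go up to 10 non-hydrogen atoms. One molecule is propargyl alcohol, `C#[C:1][CH2:4][OH:6]`, a terminal alkyne. Its inner alkyne carbon, C1, is joined by a single bond to the methylene carbon C4, and C4 bears the hydroxyl oxygen O6, which carries H6. The other molecule is methacrylic acid, `C=C(C)[C:9](=[O:8])O`. Its carboxyl carbon C9 bears the carbonyl oxygen O8, a hydroxyl group and an alkene carbon that also carries a methyl group and a methylene end. Both molecules are drawn neutral. In the alcohol, C4 and O6 are neighbours, so the two bonds that break lie at the two ends of one carbon-oxygen bond, and C4-O6 rises to a double bond. In the acid, C9 and O8 are neighbours, so the two bonds that form lie at the two ends of one carbon-oxygen bond, and C9-O8 drops to a single bond. H6 and C1 are the two atoms that change partner: H6 is bonded to O6 on the left of the drawn reaction and to O8 on the right, and C1 is bonded to C4 on the left and to C9 on the right. At the saddle point, C1, C9, O8, H6, O6 and C4 form a ring of six atoms. The products are formaldehyde, `[CH2:4]=[O:6]`, with C4 as its carbon, now with three neighbours in place of four, and `C#[C:1][C:9](O)([OH:8])C(=C)C`, in which C9 now has four neighbours in place of three: the ethynyl carbon C1, two hydroxyl oxygens, one of them O8 with the former H6, and the alkene carbon. In this class two molecules meet at the saddle point; level, geometries and harmonic frequencies: B3LYP-D3(BJ)/def2-SVP; ideal gases, 298.15 K, 1 atm each; barriers count from the separated molecules. Zero-point energy, thermal enthalpy and entropy all change on the way up; the first two changes, and minus the temperature times the third, make the electronic barrier a free energy of activation. The electronic barrier of this step, 46.5 kcal/mol, becomes 58.8 kcal/mol in free energy: the correction amounts to +12.3 kcal/mol. The entropy term alone comes to +13.5 kcal/mol: at the saddle point two molecules move as one unit, and free motion has turned into vibration. Four in five of 109 counted steps of the class show a correction from +9.4 kcal/mol to +12.7 kcal/mol, median +10.8 kcal/mol; this step's correction lies inside that range. The rule to carry over: electronic barrier plus 10.8 kcal/mol gives the barrier in free energy, within 1.9 kcal/mol for at least four in five counted steps. 46.5 kcal/mol plus 10.8 kcal/mol makes 57.3 kcal/mol; computed: 58.8 kcal/mol; the gap, 1.5 kcal/mol, lies inside the margin. This step's electronic barrier is better taken from ωB97M-V/def2-TZVP, which on the same geometries gives 56.1 kcal/mol.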